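Which bonds have to be made and broken in `O=[S:2]1(=O)[CH2:6][C:9](c2cc(F)cc(F)c2)=[C:4](C(F)(F)F)[CH2:1]1>>O=[S:2]=O.Fc1cc(F)cc([C:9](=[CH2:6])[C:4](C(F)(F)F)=[CH2:1])c1`, and what margin do I keep on a further step of this kind?

C6-S2 breaks and C1-S2 breaks, C6-C9 rises to a double bond, C4-C1 rises to a double bond, and C9-C4 drops to a single bond. As drawn, from left to right, this step is a cheletropic loss of sulfur dioxide from a 3-sulfolene to a diene.

Let us take the molecules one at a time. The left side holds a single molecule, `O=[S:2]1(=O)[CH2:6][C:9](c2cc(F)cc(F)c2)=[C:4](C(F)(F)F)[CH2:1]1`. Its five-membered ring runs from S2 to C6, C9, C4 and C1, and back to S2. S2 carries two oxygen atoms, each drawn with a double bond. C6 and C1 are methylene carbons with two hydrogens each. C9 and C4 carry no hydrogen. C9 bears a phenyl ring with two fluorine atoms, each meta to the ring carbon bonded to C9. C4 bears the trifluoromethyl group.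

The right side holds two separate molecules. One is sulfur dioxide, `O=[S:2]=O`: S2 with its two oxygen atoms and no carbon partner. The other is the open-chain diene `[CH2:6]=[C:9]([C:4](=[CH2:1])C(F)(F)F)c1cc(F)cc(F)c1`, with four carbons in the sequence C6, C9, C4, C1. C6 and C1 are now its methylene ends, and the ring of the left side is gone.

A reaction energy is the difference between the separate, relaxed molecules of the two sides; one set of geometries, optimised at B3LYP-D3(BJ)/def2-SVP, serves both levels; electronic energies in the gas phase are used throughout. From B3LYP-D3(BJ)/def2-SVP to B3LYP-D3(BJ)/def2-TZVP this step's reaction energy goes from 7.2 kcal/mol to 11.9 kcal/mol; the shift is +4.7 kcal/mol. Within the class, over 493 counted steps, the median shift is +4.1 kcal/mol, with eight of ten between +2.3 kcal/mol and +5.6 kcal/mol; this step is among those counted and lies inside that span. On a further step of the class, its reaction energy at B3LYP-D3(BJ)/def2-SVP plus 4.1 kcal/mol stands for the one at B3LYP-D3(BJ)/def2-TZVP, with a margin of 1.8 kcal/mol, that span's farthest reach from its median; it is the shift's spread that the margin measures: how near either level comes to the true value is another matter. For this step the rule yields 7.2 kcal/mol plus 4.1 kcal/mol, that is 11.3 kcal/mol, against 11.9 kcal/mol at B3LYP-D3(BJ)/def2-TZVP; the difference, 0.6 kcal/mol, is inside the margin.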